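I begin with the drawing: `Fc1ccc([N:4]=[N+:3]=[N-:8])cc1.C/[CH:6]=[CH:5]/CC#N>>C[C@H:6]1[N:8]=[N:3][N:4](c2ccc(F)cc2)[C@@H:5]1CC#N`. The azide carries a para-fluorophenyl ring on N4. N3 in the middle bears the formal plus charge, and N8 at the end bears the formal minus. On the alkene, C5 bears a cyanomethyl group and C6 bears a methyl group. The cyano group sits one methylene away from C5. I see two bonds to form: N4-C5 and N8-C6. C5-C6 drops to a single bond, and N4-N3 drops to a single bond. The product ring has five atoms: N4, N3, N8, C6 and C5. I commit to that reading.

As drawn, from left to right, this step is a 1,3-dipolar cycloaddition of an azide to an alkene.

What should the climb cost? The forecaster judged the alkene essentially unactivated, since neither arm was conjugated with the double bond. It argued that an alkene with a substituent on each carbon would be harder to approach than a terminal one. The barrier should then sit somewhat above that of an aryl azide with a simple terminal alkene. And the energy of the whole step? The forecaster reasoned that trading two pi bonds for two sigma bonds should pay strongly. It expected the lost conjugation between ring and azide to give part of that back. It expected the three adjacent nitrogens in the new ring to do the same. The step should still be clearly exothermic.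

Now I check. Energies are given in electronic energy at ωB97M-V/def2-TZVP//B3LYP-D3(BJ)/def2-SVP in the gas phase and a barrier is counted from the separated molecules, unless something else is named. The calculation gives a 19.3 kcal/mol barrier in electronic energy above the separated molecules at ωB97M-V/def2-TZVP//B3LYP-D3(BJ)/def2-SVP in the gas phase. On the barrier, the blind forecast of 22.0 kcal/mol for the barrier in electronic energy above the separated molecules at ωB97M-V/def2-TZVP//B3LYP-D3(BJ)/def2-SVP in the gas phase proved 2.7 kcal/mol too high.

I keep the saddle point and change the kind of energy, one rung at a time. The first rung brings a 20.3 kcal/mol barrier in electronic energy with zero-point energy above the separated molecules at ωB97M-V/def2-TZVP//B3LYP-D3(BJ)/def2-SVP in the gas phase. The second brings a 19.8 kcal/mol barrier in enthalpy above the separated molecules at ωB97M-V/def2-TZVP//B3LYP-D3(BJ)/def2-SVP in the gas phase. The third brings a 33.4 kcal/mol barrier in free energy (harmonic, 1 atm) above the separated molecules at ωB97M-V/def2-TZVP//B3LYP-D3(BJ)/def2-SVP in the gas phase.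

The treatment of low modes after Grimme gives each vibration an entropy between that of a harmonic oscillator and that of a free rotor, the softer the vibration the closer to the rotor, while zero-point energy and enthalpy stay harmonic. Applied to this saddle point, it gives a 34.6 kcal/mol barrier in free energy (low modes after Grimme, 1 atm) above the separated molecules at ωB97M-V/def2-TZVP//B3LYP-D3(BJ)/def2-SVP in the gas phase.

The standard state is my last change. The harmonic treatment now comes to a 31.5 kcal/mol barrier in free energy (harmonic, 1 M) above the separated molecules at ωB97M-V/def2-TZVP//B3LYP-D3(BJ)/def2-SVP in the gas phase. The Grimme treatment comes to a 32.7 kcal/mol barrier in free energy (low modes after Grimme, 1 M) above the separated molecules at ωB97M-V/def2-TZVP//B3LYP-D3(BJ)/def2-SVP in the gas phase.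

Where does the step lead? I note a reaction energy that comes to -18.7 kcal/mol in electronic energy between the minima at the two ends of the path at B3LYP-D3(BJ)/def2-SVP in the gas phase. I also note a reaction energy that comes to -22.9 kcal/mol in electronic energy between the minima at the two ends of the path at ωB97M-V/def2-TZVP//B3LYP-D3(BJ)/def2-SVP in the gas phase. I end on a reaction energy that comes to -31.1 kcal/mol in electronic energy between the separate, relaxed molecules of the two sides at ωB97M-V/def2-TZVP//B3LYP-D3(BJ)/def2-SVP in the gas phase. The blind forecast of -21.0 kcal/mol for the reaction energy in electronic energy between the separate, relaxed molecules of the two sides at ωB97M-V/def2-TZVP//B3LYP-D3(BJ)/def2-SVP in the gas phase proved 10.1 kcal/mol too high.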